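`CO[C:9]1=[C:1](N(C)C(C)=O)[C@H:6]2CC[C@@H:2]1[C:4]2=[O:5]>>CO[C:9]1=[CH:2]CC[CH:6]=[C:1]1N(C)C(C)=O.[C-:4]#[O+:5]`

`CO[C:9]1=[C:1](C=O)[C@H:6]2CC[C@@H:2]1[C:4]2=[O:5]>>CO[C:9]1=[CH:2]CC[CH:6]=[C:1]1C=O.[C-:4]#[O+:5]`

Each of the two reactions drawn here, read from left to right, is a cheletropic loss of carbon monoxide from a cyclic ketone to a diene.

The single change between the two structures is the group on C1: an acetyl(methyl)amino group in the acetyl(methyl)amino member, a formyl group in the formyl member. In the acetyl(methyl)amino member, a nitrogen joins the group to C1 and also carries a methyl group and an acetyl group. In the formyl member, the formyl carbon is the point of attachment.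

The rest of the drawing is shared. Each reactant is a bicyclic ketone: a six-membered carbon ring with one carbonyl carbon bridging across it. C4 is that bridge, double-bonded to O5 and single-bonded to C2 and C6. C9 and C1 are the alkene carbons, with C9 attached to C2 and C1 attached to C6. C9 carries a methoxy group. Two methylene carbons link C2 and C6 on the far side of the ring.

In both members, C6-C4 and C2-C4 break, and no bond forms between atoms that were unbonded. C6-C1 rises to a double bond, C9-C2 rises to a double bond, and C1-C9 drops to a single bond. C4 and O5 depart as carbon monoxide, drawn with a triple bond.

C1 is neither end of a breaking bond. It is directly bonded to C6, one end of C6-C4, and is itself an end of C6-C1 and C1-C9.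

The other product is a six-membered ring diene, with the changed group on C1 and the methoxy group on C9, the two inner carbons of the diene.

A barrier means, for both members, the height above the reactant at its lowest located minimum; at 1.0 kcal/mol or less a gap counts as too close to call; the level B3LYP-D3(BJ)/def2-SVP and the gas phase apply to every barrier here; one set of geometries, from B3LYP-D3(BJ)/def2-SVP, serves both kinds of energy, and the harmonic frequencies come from there too; the free energies are for 298.15 K, each molecule taken as an ideal gas at 1 atm.

In electronic energy one finds a barrier of 32.6 kcal/mol for the acetyl(methyl)amino member and of 35.2 kcal/mol for the formyl member; the gap is 2.6 kcal/mol, and the lower barrier is the acetyl(methyl)amino member's.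

In free energy, the acetyl(methyl)amino member has a barrier of 29.6 kcal/mol and the formyl member one of 31.4 kcal/mol; between the two lies a gap of 1.8 kcal/mol, the acetyl(methyl)amino member being the lower.

The acetyl(methyl)amino member's barrier moves by -3.0 kcal/mol from electronic energy to free energy, the formyl member's by -3.8 kcal/mol; the gap between the two, counted as the formyl member's barrier less the acetyl(methyl)amino member's, changes from +2.6 kcal/mol to +1.8 kcal/mol, by 0.8 kcal/mol.

For the 320 pairs counted in this class, which 264 reactions make up, the sizes of the moves have these medians: 3.0 kcal/mol for a barrier, 0.3 kcal/mol for a gap; for eight of ten gaps the move is 0.8 kcal/mol or less; where the gap is called in electronic energy, in 131 pairs, the order holds in free energy in 111, turns in none and is too close to call in 20; the count takes in this pair too.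

When a further pair of the class is taken up, the gap in free energy is usually found within 0.8 kcal/mol of the gap in electronic energy; the barriers themselves move at least twice as far: 3.0 kcal/mol in the median against 0.3 kcal/mol; these numbers are on the change of the kind of energy alone, not on how true the harmonic treatment is.

For this pair the gap's move is 0.8 kcal/mol: within the 0.8 kcal/mol that covers eight cases of ten; and the order stands: the lower barrier is the acetyl(methyl)amino member's in electronic energy and in free energy.

How often such an estimate holds was counted on some computed cases of the class; for further cases it may hold less often.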